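Read the drawing outward from the reacting carbons: in `COC(=O)[C:2](/[CH:7]=[N:4]/c1cccc(OC)c1)=[N+:6]=[N-:1]>>COC(=O)[c:2]1[cH:7][n:4](-c2cccc(OC)c2)[n:1][n:6]1`, C2 carries the methyl ester group and the diazo nitrogens N6 and N1, and its neighbour C7 carries one hydrogen and the imine nitrogen N4. As drawn, from left to right, this step is a ring closure of an alpha-diazoimine to a 1,2,3-triazole.

The reactant is an open chain of five reacting atoms, running N4, C7, C2, N6, N1. N1 is the terminal nitrogen of the diazo unit and is drawn with a formal negative charge. N6 stands between N1 and C2 and is drawn with a formal positive charge. C2 is joined to C7 by a bond drawn single, and C7 is joined to N4 by a bond drawn double. N4 carries a phenyl ring with a methoxy group at the meta position, so this aryl group stands directly on a reacting nitrogen. The ester group stands at the other side of the chain, with its carbonyl carbon bonded directly to C2.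

N1 and N4 are the two ends of the chain, and the step joins them. N4-N1 forms, and it is the one new bond in the drawing. C7-C2 rises to a double bond. N4-C7 drops to a single bond, and so does C2-N6. N6 and N1 remain bonded to each other, and no bond breaks.

The product has a new five-membered ring of two carbons and three nitrogens, and the formal charges are gone. N4 now bears the aryl group and two ring bonds, C7 bears its hydrogen, and C2 bears the ester group.

Geometries from B3LYP-D3(BJ)/def2-SVP; on them electronic energies in the gas phase, barriers from the reactant at its lowest located minimum. The barrier of this step: 6.9 kcal/mol at B3LYP-D3(BJ)/def2-SVP; 9.6 kcal/mol at ωB97M-V/def2-TZVP; the move, +2.7 kcal/mol. In its class, 64 steps computed alike, the same change comes to +1.9 kcal/mol in the median and to between +0.4 kcal/mol and +2.6 kcal/mol in eight of ten: this step lies over the upper end of that span. In eight of ten or more of these steps the class's median, added to the barrier at B3LYP-D3(BJ)/def2-SVP, gave the barrier at ωB97M-V/def2-TZVP to within 1.5 kcal/mol: on a next step of the class computed alike allow for that much. On this step itself 6.9 kcal/mol with the median added gives 8.8 kcal/mol, 0.8 kcal/mol from the 9.6 kcal/mol at ωB97M-V/def2-TZVP: within that allowance.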